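`C[c:1]1[n:6][n:8][n:4](-c2ccccc2-c2ccco2)[n:9]1`

The question is how high the barrier of the step below lies, and what that number depends on once its zero, level and medium are stated.

Two bonds have to break, C1-N6 and N4-N8, and the drawing shows none that forms. The reaction as drawn is `C[c:1]1[n:6][n:8][n:4](-c2ccccc2-c2ccco2)[n:9]1>>C[C:1]#[N+:9][N-:4]c1ccccc1-c1ccco1.[N:6]#[N:8]`. As drawn, from left to right, this step is a loss of dinitrogen from a 2-substituted tetrazole to a nitrile imine.

The reactant ring has five members: C1, which carries the methyl group, then N6, N8, N4 and N9. N4 carries the benzene ring, and that ring bears the furan ring on the neighbouring carbon. Both bonds to be broken belong to the five-membered ring, and they lie on either side of the pair N6 and N8, which leave as dinitrogen. C1, N9 and N4 remain as an open chain, drawn with a triple bond C1-N9, a positive charge on N9 and a negative charge on N4. The aryl group stays on N4 and the methyl group on C1.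

This leaves four things open. How high does the saddle point stand above the reactant? Does the count change when it starts from the minimum at the reactant end of the path? How far does the number move from one level to another on the same geometries? And what does the medium do to it?

For all that follows, unless the sentence names something else, read every energy as electronic energy at ωB97M-V/def2-TZVP on geometries from B3LYP-D3(BJ)/def2-SVP in the gas phase and every barrier as measured from the reactant at its lowest located minimum. The step then has a 44.2 kcal/mol barrier above the reactant at its lowest located minimum, in electronic energy at ωB97M-V/def2-TZVP//B3LYP-D3(BJ)/def2-SVP in the gas phase.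

The starting point comes next. A single molecule enters this step, so the count has one partner to start from. The minimum at the reactant end of the path is a starting point of its own, and counted from it the calculation arrives at a 43.8 kcal/mol barrier above the minimum at the reactant end of the path, in electronic energy at ωB97M-V/def2-TZVP//B3LYP-D3(BJ)/def2-SVP in the gas phase.

Now the level. Keeping the geometries, the energy can be taken again with other functionals and basis sets. In the calculation, the barrier in electronic energy above the reactant at its lowest located minimum in the gas phase, always with the saddle point and the minima on both sides as optimised at B3LYP-D3(BJ)/def2-SVP, comes to 34.7 kcal/mol at B3LYP-D3(BJ)/def2-SVP, 41.8 kcal/mol at M06-2X/6-311+G(d,p), 41.8 kcal/mol at M06-2X/def2-TZVP, 41.3 kcal/mol at PBE0-D3(BJ)/def2-TZVP and 44.2 kcal/mol at ωB97M-V/def2-TZVP. Set against the level of the geometries, from B3LYP-D3(BJ)/def2-SVP to M06-2X/6-311+G(d,p)//B3LYP-D3(BJ)/def2-SVP the barrier, counted from the reactant at its lowest located minimum, rises by 7.1 kcal/mol; both barriers are in electronic energy in the gas phase. In a second pairing, from B3LYP-D3(BJ)/def2-SVP to M06-2X/def2-TZVP//B3LYP-D3(BJ)/def2-SVP the barrier, counted from the reactant at its lowest located minimum, rises by 7.1 kcal/mol; both barriers are in electronic energy in the gas phase. In a third pairing, from B3LYP-D3(BJ)/def2-SVP to PBE0-D3(BJ)/def2-TZVP//B3LYP-D3(BJ)/def2-SVP the barrier, counted from the reactant at its lowest located minimum, rises by 6.6 kcal/mol; both barriers are in electronic energy in the gas phase.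

Last comes the medium. The barrier, counted from the reactant at its lowest located minimum, rises by 1.2 kcal/mol on the way from the gas phase into a conductor-like polarizable continuum model of toluene, at B3LYP-D3(BJ)/def2-SVP, in electronic energy, and the barrier, counted from the reactant at its lowest located minimum, rises by 1.3 kcal/mol on the way from the gas phase into the SMD (solvation model based on density) continuum model of toluene, at B3LYP-D3(BJ)/def2-SVP, in electronic energy. For the second solvent, the barrier, counted from the reactant at its lowest located minimum, rises by 1.9 kcal/mol on the way from the gas phase into a conductor-like polarizable continuum model of acetonitrile, at B3LYP-D3(BJ)/def2-SVP, in electronic energy, and the barrier, counted from the reactant at its lowest located minimum, rises by 2.3 kcal/mol on the way from the gas phase into the SMD (solvation model based on density) continuum model of acetonitrile, at B3LYP-D3(BJ)/def2-SVP, in electronic energy.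

Where does the step lead? The step has a 16.8 kcal/mol reaction energy between the minima at the two ends of the path, in electronic energy at ωB97M-V/def2-TZVP//B3LYP-D3(BJ)/def2-SVP in the gas phase. The path shows a 13.2 kcal/mol reaction energy between the minima at the two ends of the path, in electronic energy at B3LYP-D3(BJ)/def2-SVP in the gas phase.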